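`[H]/N=[C:5](\C)[CH:3]1C[CH:9]=[N:4][O:7]1`

A: Start with the ring of four atoms in which the bonds change at the saddle point. C5, the imine carbon of the side chain, is one of them, and C3 and C9 of the heterocycle belong to it as well.

B: Show me the reactant, so that I can place the labels.

A: It is `[H]/N=[C:5](\C)[CH:3]1C[CH:9]=[N:4][O:7]1`. The ring has five members. O7 is bonded to C3 and to N4, N4 is doubly bonded to C9, and an unlabelled methylene group links C9 back to C3. The side chain hangs on C3 through C5.

B: And the product?

A: It is `[H]/N=[C:5](\C)[C@@H:9]1C[CH-:3][O+:7]=[N:4]1`. The side chain now sits on C9. C3-C5 breaks and C5-C9 forms, all in the same step. The ring keeps its five members.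

B: What happens to the drawn charges?

A: The reactant is drawn with no formal charge. In the product C3 carries a formal negative charge and O7 a formal positive one. The double bond to N4 is now drawn from O7, and C9-N4 drops to a single bond.

B: So a carbon group walks across the ring and leaves separated charges. How high is the barrier, and how does the number move when the level changes on the same structures?

A: The convention comes before any energy: the level is B3LYP-D3(BJ)/def2-SVP in the gas phase and the energies are given in electronic energy, unless something else is named; a barrier is counted from the minimum at the reactant end of the path.

B: Then the barrier, level by level.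

A: The calculation gives it three times: keeping the structures of the saddle point and of the minima on both sides as B3LYP-D3(BJ)/def2-SVP gave them, the barrier in electronic energy above the minimum at the reactant end of the path in the gas phase is 69.2 kcal/mol at B3LYP-D3(BJ)/def2-SVP, 70.2 kcal/mol at B3LYP/def2-SVP and 72.4 kcal/mol at M06-2X/def2-TZVP.

B: And where does the product end lie?

A: For the geometry's own level the calculation gives a reaction energy of 44.0 kcal/mol in electronic energy between the minima at the two ends of the path at B3LYP-D3(BJ)/def2-SVP in the gas phase. With the dispersion term left out it gives a reaction energy of 44.2 kcal/mol in electronic energy between the minima at the two ends of the path at B3LYP/def2-SVP//B3LYP-D3(BJ)/def2-SVP in the gas phase. The third level yields a reaction energy of 48.9 kcal/mol in electronic energy between the minima at the two ends of the path at M06-2X/def2-TZVP//B3LYP-D3(BJ)/def2-SVP in the gas phase.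

B: Now the shift of the barrier against the geometry's own level?

A: According to the calculation, in electronic energy in the gas phase, the change from B3LYP-D3(BJ)/def2-SVP to M06-2X/def2-TZVP//B3LYP-D3(BJ)/def2-SVP raises the barrier, counted from the minimum at the reactant end of the path, by 3.2 kcal/mol.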